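Start with the groups at the reacting atoms in `[CH2:6]=[S+:5][O-:1].COC(=O)[C:8]#[C:3]C(F)(F)F>>COC(=O)[C:8]1=[C:3](C(F)(F)F)[O:1][S:5][CH2:6]1`: on the alkyne, C8 carries a methyl ester group and C3 carries a trifluoromethyl group, while C6 of the other partner is a methylene end with two hydrogens.

The step drawn here, read from left to right, is a 1,3-dipolar cycloaddition of a sulfine (a thiocarbonyl oxide) to an alkyne.

What is each molecule? The sulfine is a chain of three heavy atoms, C6, S5 and O1, with a double bond C6-S5, a positive formal charge on S5 and a negative one on O1. The alkyne has its triple bond between C8 and C3, and you have already met the group on each end. On the product side you find a single molecule, a five-membered ring of C8, C3, O1, S5 and C6.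

Which bonds are new? C6-C8 forms, joining the methylene carbon to the carbon with the ester group, and O1-C3 forms, joining the oxygen to the carbon with the trifluoromethyl group. Which bond is gone? None, as drawn. C6-S5 drops to a single bond, and C8-C3 is drawn as the double bond of the ring. And the formal charges? S5 and O1 are drawn with none, and S5 stands between O1 and C6.

By reaction energy is meant the difference between the separate, relaxed molecules of the two sides; all energies are electronic energies in the gas phase; the two levels differ in how the energy is computed, not in the structures: the geometries are those of B3LYP-D3(BJ)/def2-SVP.

This step's reaction energy is -65.9 kcal/mol at B3LYP/def2-SVP and -73.0 kcal/mol at B3LYP-D3(BJ)/def2-SVP; that is a shift of -7.1 kcal/mol.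

Among the 679 steps counted for this class, the shift has a median of -8.7 kcal/mol, eight of ten from -10.6 kcal/mol to -6.5 kcal/mol; among those counted, this step lies inside that span.

As to a further step of the class, the reaction energy at B3LYP-D3(BJ)/def2-SVP is estimated as the one at B3LYP/def2-SVP less 8.7 kcal/mol; 2.2 kcal/mol is the margin, as far as that span reaches from the median; such a margin covers the move from one level to the other and says nothing of the error left at the second.

Worked on this step, -65.9 kcal/mol less 8.7 kcal/mol makes -74.6 kcal/mol; the calculation at B3LYP-D3(BJ)/def2-SVP has -73.0 kcal/mol, a gap of 1.6 kcal/mol, inside the margin. The def2-SVP basis is too small for the bonds of oxidised sulfur. This step's reaction energy is better taken from ωB97M-V/def2-TZVP, which on the same geometries gives -59.4 kcal/mol.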